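The forecaster had before it the two drawn structures, the list of bonds that change, and the name of the method and the medium; it had no energy, no distance and no bond order from the calculation. The reactant is `N/[CH:2]=[CH:3]/[CH:1]=[C:4]=O`, an open chain in which the amino group sits on C2, C2 is joined to C3, C3 to C1, and C1 to the ketene carbon C4, which carries the oxygen. The product is `N[C@@H:2]1[C@H:1]2[C:4](=O)[C@H:3]21`. Two new bonds are needed: C2-C1 forms and C3-C4 forms. Each closes a three-membered ring, and the two rings share the C1-C3 bond, so the four labelled carbons end up as a bicyclic frame with the carbonyl group inside one ring.

From this the forecaster reasoned that the product would be very costly to build. It expected the reaction to run steeply upward in energy, and it expected the transition state to be late for that reason. The forecaster held that a thermal closure of this kind should not be a smooth, even event, and that the two new bonds would be made unequally. On the question of which contact would come first, the forecaster argued that the amino group on C2 should push electron density onto C3, and that C4 should be the electron-poor end. It therefore expected the contact between C3 and C4 to be close to a stretched single bond at the saddle point. The bond between C2 and C1 was expected to remain long there. The forecaster thought that the push and pull of the two end groups would ease the cost somewhat, but it guessed that the price of the two small rings would keep the barrier high.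

The geometry comes before the energies. The saddle point found by the calculation shows lengths of 2.13 Å for C2-C1 and 1.59 Å for C3-C4 at the transition state, and the reacting atoms form a ring of four. For reference, the calculation gives a C2-C1 distance of 1.52 Å at the product end of the path and a C3-C4 distance of 1.45 Å. A distance alone does not say how much bonding there is, and for that a convention is needed: the bond orders are of Wiberg's kind, in the IAO basis and the charges are IAO charges, at B3LYP-D3(BJ)/def2-SVP. On that scale, the bond order of C3-C4 at the transition state, 0.76, is larger than that of C2-C1, 0.35. Expressed as progress, C2-C1 has made 36% of its change in bond order at the transition state, while C3-C4 has made 72% of its change in bond order. As for the sequence, along the path C3-C4 changes before C2-C1, and the path runs in one stage. The calculation also assigns a synchronicity of 0.67 at the transition state. Averaged over both contacts, the two forming bonds have made 54% of their change in bond order on average at the transition state.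

The charges speak to the polarity that the forecaster invoked. At the amino-bearing carbon the calculation gives a charge of -0.03 e on C2 at the reactant end of the path and a charge of 0.08 e on C2 at the transition state. At the ketene carbon it gives a charge of 0.41 e on C4 at the reactant end of the path and a charge of 0.35 e on C4 at the transition state.

The energies require a stated convention: what follows is electronic energy at ωB97M-V/def2-TZVP on geometries from B3LYP-D3(BJ)/def2-SVP in the gas phase wherever nothing else is named, with each barrier counted from the minimum at the reactant end of the path. For the reaction as a whole the calculation gives a reaction energy of 25.4 kcal/mol in electronic energy between the minima at the two ends of the path at ωB97M-V/def2-TZVP//B3LYP-D3(BJ)/def2-SVP in the gas phase. On the height of the saddle point across the three methods, the same saddle point gives a barrier in electronic energy above the minimum at the reactant end of the path in the gas phase of 48.0 kcal/mol at B3LYP-D3(BJ)/def2-SVP, 46.6 kcal/mol at M06-2X/def2-TZVP and 48.3 kcal/mol at ωB97M-V/def2-TZVP.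

The guesses can now be taken one at a time. On the bond from C2 to C1, the blind forecast of 2.15 Å for C2-C1 at the transition state came out 0.02 Å too long, which counts as a hit. On the other new bond, the forecast of 1.85 Å for C3-C4 came out 0.26 Å too long. On the position of the saddle point along the path, the blind forecast that the transition state would be late does not hold: the transition state is central. On the energy, the blind forecast of 56.0 kcal/mol for the barrier in electronic energy above the minimum at the reactant end of the path at ωB97M-V/def2-TZVP//B3LYP-D3(BJ)/def2-SVP in the gas phase came out 7.7 kcal/mol too high.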